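In `CC(=O)/[CH:2]=[CH:9]/[CH:7]=[CH2:8].CC/[CH:3]=[N:6]/C>>CC[C@@H:3]1[CH2:8][CH:7]=[CH:9][C@@H:2](C(C)=O)[N:6]1C`, an acetyl group sits on C2, one end of the carbon chain C2, C9, C7, C8, and the other end, C8, is a bare methylene. The imine partner carries an ethyl group on C3 and a methyl group on N6. Two bonds form, C8-C3 and C2-N6, and the drawn product holds a ring of six atoms. C7-C9 rises to a double bond, while C8-C7, C9-C2 and C3-N6 each drop to a single bond. The step drawn here, read from left to right, is a hetero-Diels-Alder reaction of a diene with a heterodienophile. At the transition state the reacting atoms form a ring of six atoms, in the exo arrangement, with the acetyl carbonyl group s-cis to the C9-C2 double bond.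

The forecaster reasoned that the acetyl group draws density from C2 and leaves the diene electron poor. The forecaster thought that neither partner would be strongly activated toward the other. The forecaster argued that imines should be poorer dienophiles than comparable alkenes, since the nitrogen lone pair should repel the incoming diene terminus and the carbon-nitrogen pi bond should be relatively strong. These factors should push the barrier up. Two pi bonds traded for two sigma bonds should make the reaction energy negative. The forecaster reasoned that the ketone would lose its conjugation with the diene and that the carbon-nitrogen sigma bond would be weaker than a carbon-carbon one, so the gain should be less than in an all-carbon case.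

How high the barrier stands depends on what is quoted. The level is ωB97M-V/def2-TZVP//B3LYP-D3(BJ)/def2-SVP in the gas phase, the energies are given in electronic energy and a barrier is counted from the separated molecules, unless something else is named. For this saddle point the calculation gives a 23.5 kcal/mol barrier at ωB97M-V/def2-TZVP//B3LYP-D3(BJ)/def2-SVP in the gas phase, in electronic energy, above the separated molecules. The blind forecast of 30.0 kcal/mol for the barrier in electronic energy above the separated molecules at ωB97M-V/def2-TZVP//B3LYP-D3(BJ)/def2-SVP in the gas phase proved 6.5 kcal/mol too high.

The same geometries can carry other levels. Keeping the structures of the saddle point and of the minima on both sides as B3LYP-D3(BJ)/def2-SVP gave them, the barrier in electronic energy above the separated molecules in the gas phase is 17.9 kcal/mol at B3LYP-D3(BJ)/def2-SVP, 20.7 kcal/mol at M06-2X/6-311+G(d,p), 22.7 kcal/mol at M06-2X/def2-TZVP, 21.1 kcal/mol at ωB97X-D/def2-SVP and 23.5 kcal/mol at ωB97M-V/def2-TZVP. Each shift is counted against the level of the geometries. Here from B3LYP-D3(BJ)/def2-SVP to M06-2X/6-311+G(d,p)//B3LYP-D3(BJ)/def2-SVP the barrier, counted from the separated molecules, rises by 2.8 kcal/mol; both barriers are in electronic energy in the gas phase. Next, from B3LYP-D3(BJ)/def2-SVP to M06-2X/def2-TZVP//B3LYP-D3(BJ)/def2-SVP the barrier, counted from the separated molecules, rises by 4.8 kcal/mol; both barriers are in electronic energy in the gas phase. Likewise, from B3LYP-D3(BJ)/def2-SVP to ωB97X-D/def2-SVP//B3LYP-D3(BJ)/def2-SVP the barrier, counted from the separated molecules, rises by 3.2 kcal/mol; both barriers are in electronic energy in the gas phase.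

The continuum models of the solvent add one more variation. Here going from the gas phase to a conductor-like polarizable continuum model of acetonitrile at B3LYP-D3(BJ)/def2-SVP, in electronic energy, raises the barrier, counted from the separated molecules, by 2.4 kcal/mol, and going from the gas phase to the SMD (solvation model based on density) continuum model of acetonitrile at B3LYP-D3(BJ)/def2-SVP, in electronic energy, raises the barrier, counted from the separated molecules, by 2.2 kcal/mol. Likewise going from the gas phase to a conductor-like polarizable continuum model of toluene at B3LYP-D3(BJ)/def2-SVP, in electronic energy, raises the barrier, counted from the separated molecules, by 1.3 kcal/mol, and going from the gas phase to the SMD (solvation model based on density) continuum model of toluene at B3LYP-D3(BJ)/def2-SVP, in electronic energy, raises the barrier, counted from the separated molecules, by 1.5 kcal/mol.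

The step leads to the ring product. The step ends in a -26.8 kcal/mol reaction energy at ωB97M-V/def2-TZVP//B3LYP-D3(BJ)/def2-SVP in the gas phase, in electronic energy, between the minima at the two ends of the path. The geometry's level gives a -23.3 kcal/mol reaction energy at B3LYP-D3(BJ)/def2-SVP in the gas phase, in electronic energy, between the minima at the two ends of the path. The two sides show a -30.1 kcal/mol reaction energy at ωB97M-V/def2-TZVP//B3LYP-D3(BJ)/def2-SVP in the gas phase, in electronic energy, between the separate, relaxed molecules of the two sides. The blind forecast of -28.0 kcal/mol for the reaction energy in electronic energy between the separate, relaxed molecules of the two sides at ωB97M-V/def2-TZVP//B3LYP-D3(BJ)/def2-SVP in the gas phase proved 2.1 kcal/mol too high.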